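`O=C[c:6]1nc[cH:5][n:9][n:7]1.COC(C[C:3]#[CH:4])OC`

The labels C6, C4, C5, C3, N7 and N9 mark the atoms whose bonds have to be made and broken in the reaction as drawn, `O=C[c:6]1nc[cH:5][n:9][n:7]1.COC(C[C:3]#[CH:4])OC>>COC(C[c:3]1[cH:5]cn[c:6](C=O)[cH:4]1)OC.[N:9]#[N:7]`. The step drawn here, read from left to right, is a Diels-Alder reaction of a triazine or pyridazine with an alkyne in which dinitrogen leaves in the same kinetic step. From the saddle point the path followed at this level leads down to the aromatic ring and dinitrogen and passes the bicyclic adduct's geometry without stopping at a minimum. On the left stands the triazine `O=Cc1nccnn1`, a six-membered ring of three nitrogen and three carbon atoms with a formyl group on one ring carbon. Its labelled form, `O=C[c:6]1nc[cH:5][n:9][n:7]1`, puts that formyl group on C6, which is bonded to N7 and to an unlabelled ring nitrogen. C5 carries a hydrogen and is bonded to N9 and to an unlabelled ring carbon, and N7 and N9 are bonded to each other. The alkyne `[CH:4]#[C:3]CC(OC)OC` has a triple bond between C3 and C4. C4 is the terminal carbon and carries a hydrogen; C3 carries a methylene group, whose neighbour is a carbon bearing two methoxy groups and a hydrogen. On the right stand the pyridine `COC(C[c:3]1[cH:5]cn[c:6](C=O)[cH:4]1)OC`, a six-membered ring with one nitrogen atom, and dinitrogen `[N:9]#[N:7]`. C6-C4 and C5-C3 are the new bonds, and C6-N7 and N9-C5 are gone. The pyridine ring in `COC(C[c:3]1[cH:5]cn[c:6](C=O)[cH:4]1)OC` is made of C3, C4, C5, C6 and the two unlabelled ring atoms of the triazine. There C3 bears the methylene group, and C6 bears the formyl group and is bonded to the ring nitrogen. N7 and N9 are the two atoms of dinitrogen, joined by a triple bond. Reaction energies are differences between the separate, relaxed molecules of the two sides; all energies are electronic energies in the gas phase; the geometries come from B3LYP-D3(BJ)/def2-SVP and stay the same at both levels. This step's reaction energy is -101.6 kcal/mol at B3LYP/def2-SVP and -105.5 kcal/mol at B3LYP-D3(BJ)/def2-SVP, a shift of -3.9 kcal/mol. For this class (156 counted steps), shifts run from -5.6 kcal/mol to -2.8 kcal/mol in eight cases of ten, with a median of -3.9 kcal/mol; among those counted, this step lies inside that span. Given a further step of the class, the estimate of the reaction energy at B3LYP-D3(BJ)/def2-SVP is the value at B3LYP/def2-SVP less 3.9 kcal/mol, allowing 1.7 kcal/mol, as far as that span reaches from the median; that margin is on the change of level alone. Worked on this step, -101.6 kcal/mol less 3.9 kcal/mol makes -105.5 kcal/mol: the value at B3LYP-D3(BJ)/def2-SVP, to the tenth.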